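The nitrone `C=CC[N+:7](=[CH2:6])[O-:1]` carries an allyl group on N7, and N7 also holds the methylene carbon C6 through a double bond and the oxygen O1 through a single bond; the formal positive charge stands on N7 and the formal negative charge on O1. The alkene `C[C:3](C=O)=[CH2:9]` has a terminal methylene carbon, C9, doubly bonded to C3, and C3 bears a methyl group and a formyl group. The product as drawn is `C=CC[N:7]1[CH2:6][CH2:9][C@@:3](C)(C=O)[O:1]1`. The step drawn here, read from left to right, is a 1,3-dipolar cycloaddition of a nitrone to an alkene.

The reacting ends of the nitrone are C6 and O1, which stand on either side of N7. The reacting ends of the alkene are C9 and C3. Two bonds form. C6-C9 forms between the two methylene carbons, and O1-C3 forms between the nitrone oxygen and the substituted alkene carbon. The oxygen is therefore joined to the carbon with the methyl and formyl groups, and C6 is joined to the carbon with two hydrogens. C6-N7 drops to a single bond, and C9-C3 drops to a single bond. The double bond of the allyl group and the formyl group take no part in these changes. At the saddle point the reacting atoms form a ring of five atoms, and the shape is exo, with the formyl group s-cis to the reacting C9-C3 double bond. New in the product is a five-membered ring that holds both nitrogen and oxygen, with the formal charges gone. C3 now bears O1 and C9 beside its methyl and formyl groups, and it is drawn with a defined configuration.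

Counted from the separated molecules: electronic energies, gas phase, geometries from B3LYP-D3(BJ)/def2-SVP throughout. 3.3 kcal/mol at B3LYP-D3(BJ)/def2-SVP, 9.3 kcal/mol at B3LYP-D3(BJ)/def2-TZVP: this step's barrier moves by +6.0 kcal/mol between the two. Its class, 299 steps computed alike, has a median of +5.5 kcal/mol for that change, with eight of ten from +4.3 kcal/mol to +6.6 kcal/mol: this step lies inside that span. What to allow for on a next step of this class computed alike: 1.2 kcal/mol around the barrier at B3LYP-D3(BJ)/def2-SVP with the class's median added, as in eight of ten or more of these steps. For this step too the sum came within the allowance: 8.8 kcal/mol, 0.5 kcal/mol from its barrier at B3LYP-D3(BJ)/def2-TZVP.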